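`CC[C:9](CC)=[C:6]=O.CO[C:1]#[CH:3]>>CC[C:9]1(CC)[C:6](=O)[C:1](OC)=[CH:3]1`

`O=[C:6]=[C:9](F)F.CO[C:1]#[CH:3]>>CO[C:1]1=[CH:3][C:9](F)(F)[C:6]1=O`

The two reactions drawn here belong to one class: read from left to right, each is a [2+2] cycloaddition of a ketene with an alkyne to a cyclobutenone.

The single change between the two drawings is the pair of groups on C9: the ethyl member carries two ethyl groups there, and the fluoro member carries two fluorine atoms. The rest of the drawing is shared. In both members one partner is a ketene, in which C9 is double-bonded to C6 and C6 is double-bonded to an oxygen atom. The other partner is the same alkyne in both, with a triple bond between C1 and C3, a methoxy group on C1 and a hydrogen on C3. Two bonds form, C9-C3 and C6-C1, and no bond breaks as drawn. C9-C6 drops to a single bond, and C1-C3, a triple bond in the alkyne, is a double bond in the product. The changed groups sit directly on C9, an atom that gains a bond, and they stay there. Each product is a cyclobutenone, a four-membered carbon ring. Its ring runs C9, C6, C1, C3, with the oxygen on C6 as a ketone, the methoxy group on C1 and the double bond between C1 and C3.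

The numbers compared are electronic energies in the gas phase; gaps of 1.0 kcal/mol or less are left uncalled; either member's barrier starts from the separated molecules; each structure is the one optimised at B3LYP-D3(BJ)/def2-SVP, whatever the level of its energy.

For the ethyl member the barrier at B3LYP/def2-SVP is 26.8 kcal/mol, for the fluoro member it is 8.1 kcal/mol; between the two lies a gap of 18.7 kcal/mol, the fluoro member being the lower.

The ethyl member comes to a barrier of 19.1 kcal/mol at B3LYP-D3(BJ)/def2-SVP, the fluoro member to one of 2.8 kcal/mol, a gap of 16.3 kcal/mol with the fluoro member as the lower.

Set against B3LYP/def2-SVP, B3LYP-D3(BJ)/def2-SVP moves the ethyl member's barrier by -7.7 kcal/mol and the fluoro member's by -5.3 kcal/mol; taken as the fluoro member's barrier less the ethyl member's, the gap is -18.7 kcal/mol at B3LYP/def2-SVP and -16.3 kcal/mol at B3LYP-D3(BJ)/def2-SVP, a move of 2.4 kcal/mol.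

For the 66 pairs counted in this class, which 59 reactions make up, 5.9 kcal/mol is the median size of a barrier's move and 1.1 kcal/mol that of a gap's; eight of ten gaps move by 1.9 kcal/mol or less; of the 53 pairs whose gap is called at B3LYP/def2-SVP, the order at B3LYP-D3(BJ)/def2-SVP is the same in 51, the reverse in none and too close to call in 2; this pair is one of those counted.

Should a further pair of this class come up, the gap at B3LYP/def2-SVP carries over to B3LYP-D3(BJ)/def2-SVP as it is, within 1.9 kcal/mol in eight cases of ten; the barriers themselves move at least twice as far: 5.9 kcal/mol in the median against 1.1 kcal/mol; these numbers are on the change of level alone, not on how true either level is.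

Here the gap moves by 2.4 kcal/mol, which is beyond the allowance of 1.9 kcal/mol; and the order stands: the lower barrier is the fluoro member's at B3LYP/def2-SVP and at B3LYP-D3(BJ)/def2-SVP.

How often such an estimate holds was counted on some computed cases of the class; for further cases it may hold less often.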